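`[Rh+2:1]<-1<-2<-3<-4([O:2]C(=[O:6])C(C)(C)C)(<-[c]5([c]4(C)[c-]3(C)[c]2([c]51C)C)C)<-[n:3]1c(cc(=O)[nH]c1-c1[cH:4]ccc(NC(=O)c2ccc(N(C)C)cc2)c1)C`

Through the whole step the pyrimidinone ring stays on Rh1 through N3, and its aryl substituent carries the amide tail with the dimethylamino group at the far end, untouched. Here is the step: `[Rh+2:1]<-1<-2<-3<-4([O:2]C(=[O:6])C(C)(C)C)(<-[c]5([c]4(C)[c-]3(C)[c]2([c]51C)C)C)<-[n:3]1c(cc(=O)[nH]c1-c1[cH:4]ccc(NC(=O)c2ccc(N(C)C)cc2)c1)C>>[Rh+2:1]<-1<-2<-3<-4<-5(<-[c]6([c]1([c]2(C)[c-]4([c]36C)C)C)C)(<-[O:2]=C([OH:6])C(C)(C)C)[c:4]1ccc(NC(c2ccc(N(C)C)cc2)=O)cc1-c1[n:3]5c(C)cc([nH]1)=O`.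

What happens here is a carbon-hydrogen cleavage at rhodium in which a bound carboxylate takes the hydrogen. The ligands of Rh1 at the start include pentamethylcyclopentadienyl and pivalate. Geometries and energies come from OrbMol v2, which is a neural network potential. In the drawing Rh1-C4 and H4-O6 form while C4-H4 breaks.

Reading the labels: C4 is an aryl carbon beside the junction with the pyrimidinone, para to the carbon that carries the amide nitrogen. The other carbon beside that junction also carries a hydrogen, but the drawing picks C4. O6 is the carbonyl oxygen of the carboxylate, and O2 is its oxygen on Rh1. The new link to C4 closes a metallacycle through N3.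

How does C4 come in to the metal? In the reactant form Rh1-C4 is 2.66 Å, at the saddle point 2.21 Å, in the product form 2.04 Å. When does the hydrogen change hands? C4-H4 is 1.09 Å in the reactant form and 1.33 Å at the transition state. H4-O6 moves from 1.32 Å at the transition state to 0.98 Å in the product form. What line does it travel along? The angle C4-H4-O6 measures 168° at the transition state. What happens to the oxygen on the metal? In the reactant form Rh1-O2 is 2.05 Å, at the transition state 2.10 Å, in the product form 2.17 Å. And the angles at Rh1? The angle N3-Rh1-C4 runs from 77° in the transition state to 78° in the product form. The angle O2-Rh1-C4 is 99° at the transition state.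

OrbMol v2 approximates ωB97M-V/def2-TZVPD, and a small network taught at this level on similar steps corrected its electronic energies. What does the step cost? Barriers count from the starting form, in gas-phase electronic energy. The step takes a climb of 6.8 kcal/mol to the saddle point. One starting conformer lies behind the barrier. Where does it finish? The end lies 7.2 kcal/mol below the start. That leaves 14.0 kcal/mol for the reverse step.

What else belongs in my notes beside these numbers? The start is the form with one arm of the carboxylate free, and the cost of reaching it from the chelate is left out. The electronic energies contain no zero-point energy, while a hydrogen moves in this step. The system holds a single positive charge in all, with no counterion. This is one step of the cycle, from a complex treated as already formed.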